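The ring of atoms in which the bonds change holds five atoms, and the drawn reaction of the 3-chlorophenyl member lays them out: `c1ccc([N-:2][N+:7]#[CH:3])cc1.Clc1cccc([C:5]#[N:4])c1>>Clc1cccc(-[c:5]2[n:2](-c3ccccc3)[n:7][cH:3][n:4]2)c1`. Three of the five come from `[CH:3]#[N+:7][N-:2]c1ccccc1`: N2, which bears the phenyl ring and the formal negative charge; N7, which bears the formal positive charge; and C3, the end carbon with its one hydrogen, tied to N7 by a triple bond as drawn. The other two come from the cyano group of `[N:4]#[C:5]c1cccc(Cl)c1`: C5 and N4, also joined by a triple bond as drawn. In the separate molecules C3 and N4 are unbonded, and so are N2 and C5. Two bonds form, C3-N4 and N2-C5, and each joins an end of one molecule to an end of the other. Read around the ring of the product `Clc1cccc(-[c:5]2[n:4][cH:3][n:7][n:2]2-c2ccccc2)c1`, the atoms run N2, N7, C3, N4, C5 and back to N2. No atom leaves: the phenyl ring stays on N2, C3 keeps its hydrogen, and the group on the cyano carbon stays on C5.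

What differs from member to member? The molecule `[CH:3]#[N+:7][N-:2]c1ccccc1` is common to all four, and N2, N7, C3 and N4 carry nothing that varies. The partners are `[N:4]#[C:5]c1cccc(Cl)c1`, `[N:4]#[C:5]C1OCCO1`, `[N:4]#[C:5]c1cc(F)cc(F)c1` and `CCC[C:5]#[N:4]`. The varied group stands directly on C5, one end of the new bond N2-C5, and outside the ring. The other new bond, C3-N4, touches the cyano nitrogen N4, two bonds away from that group.

Drawn side by side, the groups fall into two pairs. In the 3-chlorophenyl and 3,5-difluorophenyl members, C5 is bound to a carbon of a benzene ring. The halogens sit on that ring next but one to the carbon on C5: one chlorine in the first of these members, and two fluorines in the second, one on either side. In the 1,3-dioxolan-2-yl and propyl members, C5 is bound to a saturated carbon. In the 1,3-dioxolan-2-yl member that carbon carries a hydrogen and two oxygens, and the oxygens belong with it to a ring of five atoms closed by two methylene groups. In the propyl member that carbon starts an open chain of three carbons. The ring at the transition state separates none of them: all four have a ring of five atoms, with the same two pairs of atoms coming together.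

Two questions stay open. How high is the barrier for each group on C5? And which other quantity changes from member to member along with that barrier?

How high, then? What follows is electronic energy at ωB97M-V/def2-TZVP on geometries from B3LYP-D3(BJ)/def2-SVP in the gas phase, with each barrier counted from the separated molecules, wherever nothing else is named. Take one member from each pair: the barrier in electronic energy above the separated molecules at ωB97M-V/def2-TZVP//B3LYP-D3(BJ)/def2-SVP in the gas phase for the 1,3-dioxolan-2-yl member, 6.2 kcal/mol, is lower than that for the 3-chlorophenyl member, 7.6 kcal/mol. In the remaining two, again one from each pair, the barrier in electronic energy above the separated molecules at ωB97M-V/def2-TZVP//B3LYP-D3(BJ)/def2-SVP in the gas phase for the propyl member, 8.3 kcal/mol, is higher than that for the 3,5-difluorophenyl member, 7.2 kcal/mol. Over the four groups on C5 the calculation finds a range of 2.1 kcal/mol between the lowest and the highest value of the barrier in electronic energy above the separated molecules at ωB97M-V/def2-TZVP//B3LYP-D3(BJ)/def2-SVP in the gas phase in the series.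

Which quantity comes next? Each member turns two molecules into one product with the ring closed, and the energy of that whole change can be set beside the barrier. In rising order of the reaction energy in electronic energy between the separate, relaxed molecules of the two sides at ωB97M-V/def2-TZVP//B3LYP-D3(BJ)/def2-SVP in the gas phase: the 1,3-dioxolan-2-yl member, -86.1 kcal/mol; the 3,5-difluorophenyl member, -83.6 kcal/mol, and the 3-chlorophenyl member, -83.0 kcal/mol, about the same; the propyl member, -80.8 kcal/mol. Does the reaction energy go along with the barrier here?

Among the four members, in every pair that differs in both, the lower barrier in electronic energy above the separated molecules at ωB97M-V/def2-TZVP//B3LYP-D3(BJ)/def2-SVP in the gas phase goes with the lower reaction energy between the separate, relaxed molecules of the two sides.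

Now the two new bonds. The bond orders are of Wiberg's kind, in the IAO basis, at B3LYP-D3(BJ)/def2-SVP. How far have they come at the transition state? The transition state is early in all four members. The two forming bonds have made 19% of their change in bond order on average at the transition state of the 3-chlorophenyl member, and the two forming bonds have made 18% of their change in bond order on average at the transition state of the 1,3-dioxolan-2-yl member. The two forming bonds have made 18% of their change in bond order on average at the transition state of the 3,5-difluorophenyl member, and the two forming bonds have made 18% of their change in bond order on average at the transition state of the propyl member.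

How evenly do the two bonds change? In rising order of the synchronicity at the transition state: the 3-chlorophenyl member, 0.71, and the propyl member, 0.71, and the 3,5-difluorophenyl member, 0.72, about the same; the 1,3-dioxolan-2-yl member, 0.86. The 1,3-dioxolan-2-yl group brings a result of its own: at the transition state of the 1,3-dioxolan-2-yl member, C3-N4 and N2-C5 are about equally far along.

The next quantity is a length, and the two new bonds can be taken one at a time. For C3-N4, in rising order of the length of C3-N4 at the transition state: the propyl member, 2.05 Å, and the 3,5-difluorophenyl member, 2.06 Å, and the 3-chlorophenyl member, 2.06 Å, about the same; the 1,3-dioxolan-2-yl member, 2.14 Å. The other new bond is N2-C5. The optimised structures show an N2-C5 distance of 2.41 Å at the transition state of the 3-chlorophenyl member and an N2-C5 distance of 2.30 Å at the transition state of the 1,3-dioxolan-2-yl member. Beside them stand an N2-C5 distance of 2.39 Å at the transition state of the 3,5-difluorophenyl member and an N2-C5 distance of 2.43 Å at the transition state of the propyl member. Does the N2-C5 distance at the transition state go along with the barrier here?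

Among the four members, in every pair that differs in both, the lower barrier in electronic energy above the separated molecules at ωB97M-V/def2-TZVP//B3LYP-D3(BJ)/def2-SVP in the gas phase goes with the shorter N2-C5 distance at the transition state.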